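The forecaster could see the drawn structures, the list of bonds that change, and the level and medium of the calculation. It could see no geometry, no energy and no bond order. The step in question is `CC(N(C)C)[C:5](C)(O)[CH2:9][NH2:7]>>[NH2+:7]=[CH-:9].CC(N(C)C)[CH:5](C)O`.

Read off the drawing, the reactant `CC(N(C)C)[C:5](C)(O)[CH2:9][NH2:7]` has C5 as a carbon that bears a hydroxyl group, a methyl group, a branch with the dimethylamino group, and C9. C9 is a methylene carbon that bears the primary amino nitrogen N7 and the hydrogen H9. Between reactant and products, C5-C9 breaks, C9-H9 breaks and C5-H9 forms. The reacting atoms C5, C9 and H9 make a ring of three atoms at the saddle point. One product is the alcohol `C[CH:5](O)C(C)N(C)C`, where C5 carries the former H9. The other is the small fragment `[CH-:9]=[NH2+:7]`, drawn with a formal negative charge on C9 and a formal positive charge on N7.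

The forecaster mistakenly reasoned that nothing in the reactant helps this step, though the amino group on C9 does. It argued that the hydroxyl group on C5 gives no push toward taking up the hydrogen, and, wrongly, that the amino group on C9 would steady the leftover fragment only weakly; that fragment is an aminocarbene, which the nitrogen lone pair steadies strongly. The forecaster pictured a tight triangle of the three reacting atoms, and it thought that turning the electrons of the breaking carbon-carbon bond into a lone pair on carbon should be costly. With so few sources of help assumed, the barrier was expected to be very high. The forecaster concluded that the transition state should look like the products, with the carbon-carbon bond largely gone and H9 already moved over toward C5. The forming bond to C5 should then be stretched only moderately, and the breaking bond to C9 was expected to be the longer of the two.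

Now the geometry at the saddle point. The calculation gives C5-H9 at 1.50 Å and C9-H9 at 1.17 Å and C5-C9 at 2.37 Å at the transition state. On the two bonds to the hydrogen: C9-H9 at the transition state, 1.17 Å, is shorter than C5-H9, 1.50 Å.

The next question is how far each bond has changed, and that needs a convention: charges are IAO charges and bond orders are Wiberg bond orders in the IAO basis, at B3LYP-D3(BJ)/def2-SVP on the data set's geometries. For the carbon-carbon bond the calculation gives a C5-C9 bond order of 0.47 at the transition state, and C5-C9 has made 51% of its change in bond order. For the hydrogen's two bonds it gives a C5-H9 bond order of 0.25 and a C9-H9 bond order of 0.69. In shares of change, C5-H9 has made 27% of its change in bond order, and C9-H9 has made 27% of its change in bond order. Set against the hydrogen's new bond, C5-C9 is further along than C5-H9 at the transition state. Over all three, the three forming and breaking bonds have made 35% of their change in bond order on average at the transition state. The bond to nitrogen shows a C9-N7 bond order of 1.34. The charges the calculation gives are -0.28 e on C9, 0.15 e on H9 and 0.12 e on C5.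

Then the energies. A word on convention: unless something else is named, an energy here is an electronic energy at B3LYP-D3/TZVP in the gas phase, and a barrier is counted from the reactant as the data set optimised it on its own. Bond orders and charges are ours, at B3LYP-D3(BJ)/def2-SVP on the geometries of the RGD1 data set; the energies are that set's own, at B3LYP-D3/TZVP; the set assigned the saddle point to this reaction with a trained classifier, and it reports no path followed from it at a DFT level. For the forward direction the calculation gives a barrier in electronic energy at B3LYP-D3/TZVP in the gas phase (above the reactant as the data set optimised it on its own) that comes to 75.2 kcal/mol. Between the two sides it gives a reaction energy of 56.9 kcal/mol in electronic energy at B3LYP-D3/TZVP in the gas phase (between the molecules of the two sides, each as the data set optimised it on its own). For the way back it gives a reverse barrier in electronic energy at B3LYP-D3/TZVP in the gas phase (above the separate products, each as the data set optimised it on its own) that comes to 18.2 kcal/mol.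

That leaves the verdicts, item by item. On the height of the barrier: the blind forecast of 88.0 kcal/mol for the barrier in electronic energy at B3LYP-D3/TZVP in the gas phase (above the reactant as the data set optimised it on its own) came out 12.8 kcal/mol too high. On the bond that forms: the blind forecast of 1.35 Å for C5-H9 at the transition state came out 0.15 Å too short, which counts as a hit. On the bond from C9 to the hydrogen: the forecast of 1.45 Å for C9-H9 came out 0.28 Å too long. On the look of the saddle point: the blind forecast that the transition state would be late does not hold: the transition state is early.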